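`C[SiH:6](C)[CH2:8]/[CH:2]=[CH:5]/OC(F)(F)F>>C[SiH:6](C)[C@H:5](OC(F)(F)F)[CH:2]=[CH2:8]`

`CC(C)C/[CH:5]=[CH:2]/[CH2:8][SiH:6](C)C>>CC(C)C[C@H:5]([CH:2]=[CH2:8])[SiH:6](C)C`

Read from left to right, both reactions drawn here are of one class: each is a 1,3-silyl shift of an allylsilane.

One group separates the two drawings: C5 bears a trifluoromethoxy group in the trifluoromethoxy member and an isobutyl group in the isobutyl member. The rest of the two starting materials is the same. Each is an allylsilane built on the allyl unit C8, C2 and C5. Si6 carries one hydrogen and two methyl groups and sits on the methylene carbon C8. C8 is joined to C2, and C2 is double-bonded to C5. In both reactions the silicon moves from one end of the allyl unit to the other: Si6-C5 forms and Si6-C8 breaks. C2-C5 drops to a single bond and C8-C2 rises to a double bond. The changed group thus stands directly on a reacting atom, the carbon that takes up the silicon. It is attached to C5 through oxygen in the trifluoromethoxy member and through a methylene carbon in the isobutyl member. In each product, C5 holds Si6, one hydrogen, the changed group and a vinyl group made of C2 and C8, with C8 as the methylene end. C5 is a stereocentre in both products.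

The zero of both barriers is the reactant at its lowest located minimum; no lower barrier is named where the two lie within 1.0 kcal/mol; the barriers are given in electronic energy, all of them at B3LYP-D3(BJ)/def2-SVP; each structure is the one optimised in the gas phase, with the solvent model added by a single-point calculation. The trifluoromethoxy member comes to a barrier of 53.9 kcal/mol in the gas phase, the isobutyl member to one of 51.3 kcal/mol: the isobutyl member has the lower barrier, by 2.6 kcal/mol. In a conductor-like polarizable continuum model of toluene, the trifluoromethoxy member has a barrier of 53.3 kcal/mol and the isobutyl member one of 51.0 kcal/mol; between the two lies a gap of 2.3 kcal/mol, the isobutyl member being the lower. Set against the gas phase, the conductor-like model of toluene moves the trifluoromethoxy member's barrier by -0.6 kcal/mol and the isobutyl member's by -0.3 kcal/mol: the gap (the isobutyl member's barrier less the trifluoromethoxy member's) goes from -2.6 kcal/mol to -2.3 kcal/mol and so moves by 0.3 kcal/mol. Taking the counted pairs of the class together, 257 pairs of 198 reactions, the sizes of the moves have these medians: 0.6 kcal/mol for a barrier, 0.2 kcal/mol for a gap; for eight of ten gaps the move is 0.5 kcal/mol or less; counted over the 166 pairs whose gap is called in the gas phase: the same order in the conductor-like model of toluene in 162, the other order in none, too close to call in 4; the count takes in this pair too. For a further pair of this class, what the gap is in the gas phase serves as the estimate in the conductor-like model of toluene, and eight of ten stay within 0.5 kcal/mol of that; against a gap's 0.2 kcal/mol, a barrier's own median move is 0.6 kcal/mol: twice as much or more; how true the continuum model is lies outside these numbers. For this pair the gap's move is 0.3 kcal/mol: within the 0.5 kcal/mol that covers eight cases of ten; the pair's order holds: the isobutyl member has the lower barrier in the gas phase and in the conductor-like model of toluene.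

How often such an estimate holds was counted on some computed cases of the class; for further cases it may hold less often.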